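The (methoxycarbonyl)methyl member: `COC(=O)C[C:9]1=[CH:4][CH:1]=[CH:8][C@:3]1(C)[CH:7]=O>>COC(=O)C[C:9]1=[C:3](C)[C@@H:8]([CH:7]=O)[CH:1]=[CH:4]1`

The chloro member: `C[C@@:3]1([CH:7]=O)[CH:8]=[CH:1][CH:4]=[C:9]1Cl>>C[C:3]1=[C:9](Cl)[CH:4]=[CH:1][C@H:8]1[CH:7]=O`

Taken from left to right as drawn, the one reaction is a [1,5]-sigmatropic shift of an acyl group around a cyclopentadiene ring and so is the other.

The (methoxycarbonyl)methyl member and the chloro member are built on the same five-membered carbon ring, and each carries the same methyl group and the same formyl group, whose carbon is C7. On the left-hand side of each reaction, the ring carbon C3 bears both the methyl group and the formyl group, and C8 bears a hydrogen. On the right-hand side, C3 bears the methyl group alone, and C8 bears the formyl group beside its hydrogen. The right-hand side has the new C7-C8 bond, and the C7-C3 bond is gone. In the ring, C3-C9 rises to a double bond, and so does C1-C4; C8-C1 drops to a single bond, and so does C4-C9. The one group that differs stands on C9: in the (methoxycarbonyl)methyl member it is an ester group joined through a methylene carbon, and in the chloro member it is a chlorine atom. On both sides that group sits directly on C9, an end of C3-C9 and of C4-C9. C9 is next to C3, with C3 between it and C8.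

The four reaction energies are electronic energies, computed for the gas phase; the structures of reactants and products were optimised once, at B3LYP-D3(BJ)/def2-SVP, and both levels use them; a reaction energy is, for both members, the difference between the reactant and the product, each at its lowest located minimum, left-hand side subtracted from right-hand side; lower means more negative or less positive, and a lower member is named only where the two differ by more than 1.0 kcal/mol.

Taken at B3LYP-D3(BJ)/def2-SVP, the reaction energy is 1.2 kcal/mol in the (methoxycarbonyl)methyl member's case and -1.4 kcal/mol in the chloro member's; the chloro member's reaction energy is the lower of the two, by 2.6 kcal/mol.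

The reaction energies at ωB97M-V/def2-TZVP are 0.2 kcal/mol (the (methoxycarbonyl)methyl member) and -1.6 kcal/mol (the chloro member), so that the chloro member lies 1.8 kcal/mol lower.

Run the chloro member's reaction forwards and the (methoxycarbonyl)methyl member's backwards, on paper: the energy of that exchange is the chloro member's reaction energy less the (methoxycarbonyl)methyl member's.

The (methoxycarbonyl)methyl member's reaction energy shifts by -1.0 kcal/mol between B3LYP-D3(BJ)/def2-SVP and ωB97M-V/def2-TZVP; the chloro member's shifts by -0.2 kcal/mol; that takes the difference from -2.6 kcal/mol to -1.8 kcal/mol: a change of 0.8 kcal/mol.

The count for this class covers 155 pairs built from 129 reactions: the median sizes are 0.6 kcal/mol for the shift of a reaction energy and 0.3 kcal/mol for the change of a difference; in eight pairs out of ten the change stays at 0.7 kcal/mol or less; a lower member can be named at B3LYP-D3(BJ)/def2-SVP in 78 pairs: at ωB97M-V/def2-TZVP the same member is lower in 60, the other in none, and the call is too close in 18; this pair is part of that count.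

In the case of one more pair from this class, estimate the difference at ωB97M-V/def2-TZVP by the one at B3LYP-D3(BJ)/def2-SVP; eight times out of ten the two lie within 0.7 kcal/mol; the ranking is kept in 60 of 78 ranked pairs; for a single reaction energy the median shift is 0.6 kcal/mol, two times the difference's 0.3 kcal/mol or more; the 0.7 kcal/mol reflects how the differences scatter, not how accurate either level is.

Held against that rule, this pair's difference changes by 0.8 kcal/mol, outside the rule's 0.7 kcal/mol; the ranking is the same both times: the chloro member lies lower at B3LYP-D3(BJ)/def2-SVP and at ωB97M-V/def2-TZVP.

How often such an estimate holds was counted on some computed cases of the class; for further cases it may hold less often.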